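`CCC(=O)[C:10](/[CH:3]=[CH:5]\[CH:7]=[CH2:1])=[C:8]=[O:6]`

Let's put the molecule on the board and read off what hangs where. C10 carries three groups: the propanoyl group, the ketene carbon C8, and a chain that begins at C3. Besides C10, the only partner of C8 is the oxygen O6. The chain runs on through C5 and C7 to C1, a methylene end, and it is drawn with two double bonds, C3-C5 and C7-C1. So the propanoyl group sits right next to the ketene carbon, on the atom that links the ketene to the chain.

Here is the reaction as drawn: `CCC(=O)[C:10](/[CH:3]=[CH:5]\[CH:7]=[CH2:1])=[C:8]=[O:6]>>CCC(=O)[C:10]1=[CH:3][CH:5]=[CH:7][CH2:1][C:8]1=[O:6]`.

As drawn, from left to right, this step is a six-electron ring closure of a dienylketene to a cyclohexa-2,4-dienone.

The right side of the arrow has a six-membered ring. Going round it we meet C10, C3, C5, C7, C1 and C8, and then C10 again. Now we compare the two drawings bond by bond. C8-C1 forms, and it is the one new bond. C10-C3 and C5-C7 each rise to a double bond. C8-C10, C3-C5 and C7-C1 each drop to a single bond. O6 is drawn double-bonded to C8 on both sides of the arrow, and the propanoyl group stays on C10.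

Before we write any number on the board, let's hear from a forecaster who saw only these structures. The forecaster expected an easy closure. The forecaster reasoned that C8 would be an excellent electrophile and C1 a good nucleophile. The forecaster thought the acyl group on C10 would draw electron density from C8 and would lower the barrier further. The forecaster argued that the new conjugated ring should make the step clearly exothermic. The forecaster concluded that the transition state should come early, since the two reacting ends should already start in a cis-diene geometry. The forecaster expected a single concerted motion with no intermediate or shoulder. Bond formation and the shift of the double bonds should run together.

Two conventions go in the corner of the board before we walk the path. Barriers are counted from the minimum at the reactant end of the path; unless something else is named they are given in electronic energy, in the gas phase, at B3LYP-D3(BJ)/def2-SVP. The charges are IAO charges and the bond orders are of Wiberg's kind, in the IAO basis.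

Where does the transition state lie? The transition state lies at 44% of the stretch of the path in which the bonds change. What do we look at in the molecule there? The forming ring bond is the natural thing to watch. At 44% of the stretch of the path in which the bonds change the electronic energy at B3LYP-D3(BJ)/def2-SVP in the gas phase is 6.8 kcal/mol above the minimum at the reactant end of the path, with C8-C1 at 2.19 Å (bond order 0.30).

Now the climb itself: how high is it? The calculation gives a barrier in electronic energy above the minimum at the reactant end of the path at B3LYP-D3(BJ)/def2-SVP in the gas phase that comes to 6.8 kcal/mol. Beside it we write a barrier in electronic energy above the minimum at the reactant end of the path at ωB97M-V/def2-TZVP//B3LYP-D3(BJ)/def2-SVP in the gas phase that comes to 10.7 kcal/mol. The blind forecast of 14.0 kcal/mol for the barrier in electronic energy above the minimum at the reactant end of the path at B3LYP-D3(BJ)/def2-SVP in the gas phase came out 7.2 kcal/mol too high.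

Let's place the saddle point against the progress of the ring bond. How far along the stretch do we have to go for that bond? C8-C1 is half changed at 58% of the stretch of the path in which the bonds change. As for the position of the saddle point, the blind forecast that the transition state would be early holds: judged by how far the bond changes have come, the transition state is early. And the course of the bond changes along the path? The forecast that the path would run in one stage holds: along the path the bonds change in one stage.

We stay with the ring bond and walk on along the path, to a point near the close of the stretch. There, at 97% of the stretch of the path in which the bonds change the electronic energy at B3LYP-D3(BJ)/def2-SVP in the gas phase is 18.0 kcal/mol below the minimum at the reactant end of the path, with C8-C1 at 1.64 Å (bond order 0.91). At 97% of that stretch the path is not yet at its end: the energy there lies 8.1 kcal/mol above the minimum at the product end of the path. For the whole step the calculation gives a reaction energy in electronic energy between the minima at the two ends of the path at B3LYP-D3(BJ)/def2-SVP in the gas phase that comes to -26.1 kcal/mol.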